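In `CC[CH:5]=[C:3]=O` the terminal carbon C5 carries an ethyl group and one hydrogen, and its neighbour C3 is the central carbon of the ketene unit, with an oxygen of its own. In `CC(Cl)=[C:1]=[O:4]` the central carbon C1 is double-bonded to O4 on one side and, on the other, to a carbon bearing a methyl group and a chlorine atom. Two bonds form in the drawn product: C5-C1 and C3-O4. C5-C3 drops to a single bond, and C1-O4 drops to a single bond. The drawn product holds a four-membered ring of three carbons and one oxygen, with a carbonyl group in the ring and a double bond from the ring to the carbon bearing the methyl group and the chlorine atom. The step drawn here, read from left to right, is a [2+2] cycloaddition of two ketenes to a 4-alkylidene beta-lactone (the diketene type).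

The saddle point and the minima on both sides of this step were optimised at B3LYP-D3(BJ)/def2-SVP, and every other level in this text is a single point on those geometries. How high is the barrier at the geometry's own level? What do the other levels give for the same saddle point, and how far does each number lie from that of the geometry's own level? What follows is electronic energy at B3LYP-D3(BJ)/def2-SVP in the gas phase wherever nothing else is named, with each barrier counted from the separated molecules. For this step, keeping the structures of the saddle point and of the minima on both sides as B3LYP-D3(BJ)/def2-SVP gave them, the barrier in electronic energy above the separated molecules in the gas phase is 11.4 kcal/mol at B3LYP-D3(BJ)/def2-SVP, 10.6 kcal/mol at B3LYP-D3(BJ)/6-31G(d), 13.8 kcal/mol at M06-2X/def2-TZVP, 7.9 kcal/mol at PBE0-D3(BJ)/def2-SVP, 9.5 kcal/mol at PBE0-D3(BJ)/def2-TZVP and 13.5 kcal/mol at ωB97M-V/def2-TZVP.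

Now the whole step, from the separated molecules to the ring product. The geometry's own level returns a reaction energy in electronic energy between the separate, relaxed molecules of the two sides at B3LYP-D3(BJ)/def2-SVP in the gas phase that comes to -39.8 kcal/mol. Beside it stands a reaction energy in electronic energy between the separate, relaxed molecules of the two sides at B3LYP-D3(BJ)/6-31G(d)//B3LYP-D3(BJ)/def2-SVP in the gas phase that comes to -40.8 kcal/mol. The next single point gives a reaction energy in electronic energy between the separate, relaxed molecules of the two sides at M06-2X/def2-TZVP//B3LYP-D3(BJ)/def2-SVP in the gas phase that comes to -38.4 kcal/mol. The following pair of single points gives a reaction energy in electronic energy between the separate, relaxed molecules of the two sides at PBE0-D3(BJ)/def2-SVP//B3LYP-D3(BJ)/def2-SVP in the gas phase that comes to -47.7 kcal/mol and a reaction energy in electronic energy between the separate, relaxed molecules of the two sides at PBE0-D3(BJ)/def2-TZVP//B3LYP-D3(BJ)/def2-SVP in the gas phase that comes to -42.3 kcal/mol. The last of the series gives a reaction energy in electronic energy between the separate, relaxed molecules of the two sides at ωB97M-V/def2-TZVP//B3LYP-D3(BJ)/def2-SVP in the gas phase that comes to -40.0 kcal/mol.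

Each single point can now be set against the geometry's own level, in the same order as the barriers. For the opening single point, in electronic energy in the gas phase, the change from B3LYP-D3(BJ)/def2-SVP to B3LYP-D3(BJ)/6-31G(d)//B3LYP-D3(BJ)/def2-SVP moves the barrier, counted from the separated molecules, by 0.8 kcal/mol, which counts as about the same. For the second, in electronic energy in the gas phase, the change from B3LYP-D3(BJ)/def2-SVP to M06-2X/def2-TZVP//B3LYP-D3(BJ)/def2-SVP raises the barrier, counted from the separated molecules, by 2.4 kcal/mol. For the third, in electronic energy in the gas phase, the change from B3LYP-D3(BJ)/def2-SVP to PBE0-D3(BJ)/def2-SVP//B3LYP-D3(BJ)/def2-SVP lowers the barrier, counted from the separated molecules, by 3.5 kcal/mol. For the fourth, in electronic energy in the gas phase, the change from B3LYP-D3(BJ)/def2-SVP to PBE0-D3(BJ)/def2-TZVP//B3LYP-D3(BJ)/def2-SVP lowers the barrier, counted from the separated molecules, by 1.9 kcal/mol. For the fifth, in electronic energy in the gas phase, the change from B3LYP-D3(BJ)/def2-SVP to ωB97M-V/def2-TZVP//B3LYP-D3(BJ)/def2-SVP raises the barrier, counted from the separated molecules, by 2.1 kcal/mol.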